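`[H]/N=[CH:3]/[N:9]=[N:1]/C`

On the structures, C3 carries an imine nitrogen with its own hydrogen on one side and the azo nitrogen N9 on the other: `[H]/N=[CH:3]/[N:9]=[N:1]/C>>[H]/N=[C-:3]/[NH+:9]=[N:1]/C`. The class of this step gathers steps that start from one molecule, drawn from two public data sets and recomputed alike, in each of which, as here, a hydrogen-nitrogen bond forms and a carbon-hydrogen bond breaks. For the class it counts which bonds change and which of them share an atom, nothing else in the molecule; no member has more than 9 non-hydrogen atoms. The reactant is an open chain of five heavy atoms and carries no formal charge. At one end stands the imine nitrogen with its hydrogen, double-bonded to C3. C3 bears H3 as its only hydrogen and is joined by a single bond to N9. The neighbours of N9 are C3 and N1, and it bears no hydrogen in the reactant. N1 is double-bonded to N9 and carries the methyl group that ends the chain. The two heavy atoms between which the hydrogen passes, C3 and N9, are directly bonded to each other. In this one step the C3-H3 bond breaks and the N9-H3 bond forms. What is new in the product `[H]/N=[C-:3]/[NH+:9]=[N:1]/C` is the N9-H3 bond: N9 bears the former H3 and a formal positive charge, while C3 bears a formal negative charge and has the imine nitrogen and N9 as its two neighbours. The two formal charges stand on adjacent atoms, and the molecule as a whole is neutral. Both barriers are electronic energies in the gas phase, counted from the minimum at the reactant end of the path, on geometries from B3LYP-D3(BJ)/def2-SVP. From B3LYP-D3(BJ)/def2-SVP to ωB97M-V/def2-TZVP this step's barrier goes from 68.8 kcal/mol to 76.7 kcal/mol: by +7.9 kcal/mol. For that change the class's median is -0.8 kcal/mol over 223 steps computed alike; eight of ten lie between -2.2 kcal/mol and +1.9 kcal/mol; this step lies over the upper end of that span. Here the allowance outweighs the class's median move, -0.8 kcal/mol; for a next step of this class computed alike, add the class's median to its barrier at B3LYP-D3(BJ)/def2-SVP and allow 2.7 kcal/mol either way for the barrier at ωB97M-V/def2-TZVP: it held in eight of ten or more of these steps. Taken as it is, this step's barrier at B3LYP-D3(BJ)/def2-SVP misses the one at ωB97M-V/def2-TZVP by 7.9 kcal/mol; adding the median gives 68.0 kcal/mol and leaves 8.7 kcal/mol: outside the allowance; for this one step adding the median widens the miss. This step belongs to the 223 steps counted.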